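The methoxymethyl member: `C=C[C:9]#[N+:8][O-:7].COC[C:5]#[CH:1]>>C=C[c:9]1[n:8][o:7][cH:1][c:5]1COC`

The tert-butyl member: `C=C[C:9]#[N+:8][O-:7].CC(C)(C)[C:5]#[CH:1]>>C=C[c:9]1[n:8][o:7][cH:1][c:5]1C(C)(C)C`

One class holds both reactions shown: taken from left to right as drawn, either one is a 1,3-dipolar cycloaddition of a nitrile oxide to an alkyne.

One thing separates the two drawings: the group on C5, methoxymethyl in the methoxymethyl member and tert-butyl in the tert-butyl member. On the left-hand side, both members have the nitrile oxide `C=C[C:9]#[N+:8][O-:7]`, with the chain C9, N8, O7. Its partner is a terminal alkyne, `[CH:1]#[C:5]COC` in the methoxymethyl member and `[CH:1]#[C:5]C(C)(C)C` in the tert-butyl member, with the terminal hydrogen on C1 and the group on C5. The right-hand side is one molecule, `C=C[c:9]1[n:8][o:7][cH:1][c:5]1COC` in the methoxymethyl member and `C=C[c:9]1[n:8][o:7][cH:1][c:5]1C(C)(C)C` in the tert-butyl member, with a five-membered ring of C9, N8, O7, C1 and C5. Two new bonds close that ring: C9-C5 forms and O7-C1 forms. C9-N8 and C5-C1, triple on the left-hand side, drop to ring bonds on the right-hand side. The changed group sits directly on C5 on both sides: on an alkyne carbon on the left-hand side, on a ring carbon on the right-hand side. C5 is an atom whose bonds change. The methylene carbon of the methoxymethyl group and the quaternary carbon of the tert-butyl group are the atoms bonded to C5, and the ether oxygen of the methoxymethyl group stands further off.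

Reactants and products keep their gas-phase structures, and the solvent model is applied to these in a single-point calculation; either member's reaction energy is a difference between the separate, relaxed molecules of the two sides: right-hand side less left-hand side; what is compared throughout is the electronic reaction energy at B3LYP-D3(BJ)/def2-SVP; a difference of 1.0 kcal/mol or less is too close to call; above that, the lower reaction energy is the more negative or less positive one.

In the gas phase, -82.5 kcal/mol is computed as the reaction energy of the methoxymethyl member, -77.1 kcal/mol as that of the tert-butyl member; the methoxymethyl member's reaction energy is the lower of the two, by 5.4 kcal/mol.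

For the reaction energy in a conductor-like polarizable continuum model of acetonitrile the calculation returns -80.7 kcal/mol for the methoxymethyl member and -75.8 kcal/mol for the tert-butyl member; the difference comes to 4.9 kcal/mol, and the lower value belongs to the methoxymethyl member.

The tert-butyl member's reaction energy less the methoxymethyl member's equals the energy of an exchange on paper, in which the tert-butyl member's reaction runs forwards and the methoxymethyl member's backwards.

The step from the gas phase to the conductor-like model of acetonitrile changes the reaction energy of the methoxymethyl member by +1.8 kcal/mol and that of the tert-butyl member by +1.3 kcal/mol; the difference reads +5.4 kcal/mol in the gas phase and +4.9 kcal/mol in the conductor-like model of acetonitrile and so changes by 0.5 kcal/mol.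

Within the class (245 counted pairs from 172 reactions), the median sizes are 2.1 kcal/mol for the shift of a reaction energy and 0.4 kcal/mol for the change of a difference; in eight pairs out of ten the change stays at 0.9 kcal/mol or less; ranking is possible in the gas phase for 156 pairs: in the conductor-like model of acetonitrile the ranking comes out the same in 139, opposite in none, too close to call in 17; this pair is one of the pairs counted for the class.

Looking ahead to the next pair of this class, the difference in the gas phase serves as the estimate in the conductor-like model of acetonitrile, to within 0.9 kcal/mol eight times out of ten; the lower member stays the lower in 139 of 156 pairs that can be ranked; a difference changes by 0.4 kcal/mol in the median, a reaction energy on its own shifts by 2.1 kcal/mol: at least twice as much; what is measured is the change of medium, not the error of the continuum model.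

The rule, applied to this pair, misses by 0.5 kcal/mol, within the 0.9 kcal/mol allowed; the ranking is the same both times: the methoxymethyl member lies lower in the gas phase and in the conductor-like model of acetonitrile.

How often such an estimate holds was counted on some computed cases of the class; for further cases it may hold less often.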